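Which bonds must be made and broken in `O=[S@@:3](c1ccccc1)[O:9][CH2:6][C:8]#[C:1]c1ccco1>>O=[S:3](c1ccccc1)(=[O:9])[C:1](c1ccco1)=[C:8]=[CH2:6]`, and what barrier does this step have? The bond C1-S3 has to be made and the bond C6-O9 has to be broken. As drawn, from left to right, this step is a [2,3] rearrangement of a propargyl sulfinate to an allenyl sulfone. The reactant is a sulfinate ester with a stereocentre at sulfur: S3 carries a phenyl ring, a doubly bonded terminal oxygen and the singly bonded ester oxygen O9. O9 is joined to the methylene carbon C6, and C6 is joined to the alkyne carbon C8. The triple bond runs from C8 to C1, and C1 carries a furan ring, attached through the ring carbon next to the furan oxygen. At the saddle point the reacting atoms C1, C8, C6, O9 and S3 form a ring of five atoms. In the product, the new bond C1-S3 links sulfur directly to the carbon chain. O9-S3 rises to a double bond, and S3 now bears two doubly bonded oxygens, the phenyl ring and C1, with no stereocentre as drawn. C8-C6 rises to a double bond and the triple bond C1-C8 drops to a double bond, which makes C8 the central carbon of an allene. One end of that allene, C1, bears the furan ring and the sulfonyl group, and the other end, C6, is a terminal methylene. Electronic energies in the gas phase, barriers from the reactant at its lowest located minimum; both levels on geometries from B3LYP-D3(BJ)/def2-SVP. At B3LYP-D3(BJ)/def2-SVP this step's barrier is 31.6 kcal/mol, at ωB97M-V/def2-TZVP 25.4 kcal/mol: a move by -6.2 kcal/mol. In its class, 85 steps computed alike, the same change comes to -4.6 kcal/mol in the median and to between -6.4 kcal/mol and +0.5 kcal/mol in eight of ten: this step lies inside that span. A median move of -4.6 kcal/mol is less than the scatter around it: the allowance counts for more than the median; for a next step of this class computed alike, add the class's median to its barrier at B3LYP-D3(BJ)/def2-SVP and allow 5.1 kcal/mol either way for the barrier at ωB97M-V/def2-TZVP: eight of ten or more of the counted steps lay inside. The bare distance between this step's two barriers is 6.2 kcal/mol; the median puts the sum at 27.0 kcal/mol, a distance of 1.6 kcal/mol: within the allowance. This step belongs to the 85 steps counted.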